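What has to happen to the bonds in `c1ccc(C[NH2+:8][BH3-:6])cc1.C[N:1]=[CH2:9]>>c1ccc(C[NH:8][BH2:6])cc1.C[NH:1][CH3:9]`, and what is each molecule on its two sides?

H8-N1 and H6-C9 have to be made, and H8-N8 and B6-H6 have to be broken. The step drawn here, read from left to right, is a transfer of two hydrogens from an amine borane to an imine. On the left, the amine borane carries a benzyl group on N8. As drawn, N8 bears a formal positive charge and B6 a formal negative charge, and the two charges cancel within the molecule. N8 holds two hydrogens, one of them H8, and B6 holds three, one of them H6. The imine beside it has a methyl group on N1 and a methylene end at C9, joined by the double bond C9-N1. On the right, C9-N1 drops to a single bond. The former H8 is bonded to N1 and the former H6 to C9, which makes C9 a methyl group, and the imine has become dimethylamine, with two methyl groups on N1. The amine borane has become an aminoborane that still carries its benzyl group. In it N8 holds one hydrogen and B6 holds two, and neither atom bears a formal charge. The two hydrogens stand on adjacent atoms on the left, N8 and B6, and on adjacent atoms on the right, N1 and C9.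

Throughout this class two molecules become two others; energies, geometries and harmonic frequencies alike come from B3LYP-D3(BJ)/def2-SVP, gas phase; both reaction energies are differences between the separate, relaxed molecules of the two sides, product side less reactant side; 298.15 K, every species an ideal gas at 1 atm. This step's reaction energy: -29.2 kcal/mol in electronic energy, -27.7 kcal/mol in free energy; the correction is +1.5 kcal/mol. Whatever the class, over 2,071 computed steps in which two molecules become two others, the largest with 23 non-hydrogen atoms, the corrections centre on a median of +1.9 kcal/mol, with four in five between +0.1 kcal/mol and +3.7 kcal/mol; where no class is known, add 1.9 kcal/mol to the electronic reaction energy and keep a margin of 1.8 kcal/mol. A step run backwards has the opposite correction, though, so that estimate holds only for steps like those counted. The 127 steps counted for this class have their median correction at +1.8 kcal/mol, and four in five of the corrections lie between +1.1 kcal/mol and +2.8 kcal/mol; the step told here stands inside that range. For a further step of the class: add 1.8 kcal/mol to its electronic reaction energy to obtain the one in free energy; margin 1.0 kcal/mol (how far that range reaches from its median); the margins told here describe the correction's spread, not the reaction energy's accuracy. The coarser rule, worked on this step, gives -27.3 kcal/mol where the calculation has -27.7 kcal/mol: 0.4 kcal/mol apart, inside the coarser rule's margin of 1.8 kcal/mol. The class's rule on this step: -29.2 kcal/mol plus 1.8 kcal/mol gives -27.4 kcal/mol, 0.3 kcal/mol from the computed -27.7 kcal/mol, inside the class's margin of 1.0 kcal/mol; on this step the class's rule is the closer of the two.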